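`C/[N:7]=[N+:4](\C)[N-:5]C(=O)C(F)(F)F.O=[N+]([O-])[CH:2]=[CH2:6]>>C[N:7]1[N:4](C)[N:5](C(=O)C(F)(F)F)[CH2:6][C@@H:2]1[N+](=O)[O-]`

`COC(=O)[N-:5]/[N+:4](C)=[N:7]/C.O=[N+]([O-])[CH:2]=[CH2:6]>>COC(=O)[N:5]1[N:4](C)[N:7](C)[C@@H:2]([N+](=O)[O-])[CH2:6]1`

Taken from left to right as drawn, each of the two reactions is a 1,3-dipolar cycloaddition of an azimine to an alkene.

The trifluoroacetyl member carries a trifluoroacetyl group on N5 where the methoxycarbonyl member carries a methoxycarbonyl group, and that is the single change between the two structures. Each left-hand side holds two molecules. One is an open-chain azimine, a row of three nitrogens, N7, N4 and N5, in which N7 and N4 are doubly bonded, N4 bears the formal positive charge and N5 the formal negative charge. The other is an alkene with a double bond between C2 and C6, a nitro group on C2 and a methylene end at C6. Each right-hand side holds one molecule, a saturated ring of five atoms, N7, N4, N5, C6 and C2, in which N4 and N5 carry no formal charge.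

The right-hand side has two bonds that the left-hand side lacks: N7-C2 forms and N5-C6 forms, and these join the two ends of the azimine to the two alkene carbons. N7-N4 drops to a single bond, and C2-C6 drops to a single bond. The two double bonds are what is gone; no pair of atoms bonded on the left-hand side is parted on the right-hand side. C2 is drawn as a stereocentre in the product.

The changed group sits directly on N5, an atom whose bonds change, on both sides, and it stands outside the ring on the right-hand side. The carbonyl carbon of either group is bonded to N5, and the trifluoromethyl or methoxy part stands on that carbon.

The structures of reactants and products were optimised once, at B3LYP-D3(BJ)/def2-SVP, and both levels use them; reaction energies are ranked with their signs, the more negative being the lower, and not ranked at 1.0 kcal/mol or less apart; only the level changes; the reaction energies stay electronic and in the gas phase; both reaction energies are defined alike: the difference between the separate, relaxed molecules of the two sides, with the left-hand side subtracted.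

At B3LYP/def2-SVP, -37.2 kcal/mol is computed as the reaction energy of the trifluoroacetyl member, -40.7 kcal/mol as that of the methoxycarbonyl member: a difference of 3.5 kcal/mol, and the methoxycarbonyl member lies lower.

For the reaction energy at B3LYP-D3(BJ)/def2-SVP the calculation returns -45.3 kcal/mol for the trifluoroacetyl member and -48.9 kcal/mol for the methoxycarbonyl member: a difference of 3.6 kcal/mol, and the methoxycarbonyl member lies lower.

Subtracting the trifluoroacetyl member's reaction energy from the methoxycarbonyl member's gives the energy of a formal exchange: the methoxycarbonyl member's reaction forwards, the trifluoroacetyl member's backwards.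

Between B3LYP/def2-SVP and B3LYP-D3(BJ)/def2-SVP the shifts in reaction energy are -8.1 kcal/mol for the trifluoroacetyl member, -8.2 kcal/mol for the methoxycarbonyl member; the difference between the two changes by 0.1 kcal/mol, from -3.5 kcal/mol to -3.6 kcal/mol.

For this class the count runs over 300 pairs, which draw on 222 reactions: a reaction energy shifts by 9.4 kcal/mol in the median, a difference by 0.5 kcal/mol (sizes only); eight in ten differences change by 1.1 kcal/mol at most; a lower member can be named at B3LYP/def2-SVP in 228 pairs: at B3LYP-D3(BJ)/def2-SVP the same member is lower in 213, the other in none, and the call is too close in 15; this pair is one of the pairs counted for the class.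

Looking ahead to the next pair of this class, the difference at B3LYP-D3(BJ)/def2-SVP can be put equal to the one at B3LYP/def2-SVP, a rule that is off by 1.1 kcal/mol or less eight times out of ten; of the 228 ranked pairs the ranking survives in 213; one reaction energy alone shifts by 9.4 kcal/mol in the median, at least double the 0.5 kcal/mol of a difference; the 1.1 kcal/mol reflects how the differences scatter, not how accurate either level is.

Carried over unchanged, this pair's difference would be off by 0.1 kcal/mol, within the 1.1 kcal/mol allowed; the methoxycarbonyl member stays the lower member, at B3LYP/def2-SVP and at B3LYP-D3(BJ)/def2-SVP.

How often such an estimate holds was counted on some computed cases of the class; for further cases it may hold less often.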